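What can be read off the drawing before any number is asked for? The reactant `[OH:9][CH2:5][C@H:8]1[CH2:4][C@H]1O` is a three-membered carbon ring. One ring carbon bears a hydroxyl group. The ring carbon C8 bears the exocyclic carbon C5, and C5 in turn bears the hydroxyl oxygen O9 and the hydrogen H5. The remaining ring carbon, C4, carries the hydrogen H4. With labels the reactant is `O[C@@H]1[CH2:4][C@@H:8]1[CH2:5][OH:9]`. In this step C5-H5 breaks, C4-H4 breaks, and H5-H4 forms. The products as drawn are dihydrogen and `O[C@@H]1[CH-:4][C@@H:8]1[CH+:5][OH:9]`, with a formal positive charge on C5 and a formal negative charge on C4. The reacting atoms H5, C5, C8, C4 and H4 make up a ring of five atoms at the transition state.

What would one expect from this alone? The forecaster reasoned that the lone pair of O9 could support a cation growing on C5, so that H5 should leave with hydride character. It reasoned that the ring carbon C4 could carry negative charge somewhat more easily than an open-chain carbon would, so that H4 should leave as the proton partner. The forecaster expected C5-H5 to loosen before H5-H4 forms in earnest. From that asymmetry it expected a path in two stages through the single transition state. The forecaster thought that the charge-separated product should lie very high without a surrounding medium, so the transition state should come late. The forecaster judged that such a loss of dihydrogen from saturated carbons should be intrinsically costly, so the barrier should be very large.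

Each of these claims needs a number, and numbers need conventions. For the energies, the level is B3LYP-D3(BJ)/def2-SVP in the gas phase and the energies are given in electronic energy, unless something else is named; a barrier is counted from the minimum at the reactant end of the path. For the bonds, by bond order is meant the Wiberg bond order in the IAO basis.

Where do the three bonds to hydrogen stand at a point near the start of the stretch? The calculation finds that at 22% of the stretch of the path in which the bonds change the electronic energy at B3LYP-D3(BJ)/def2-SVP in the gas phase is 67.3 kcal/mol above the minimum at the reactant end of the path, with H5-H4 at 1.26 Å (bond order 0.17), C5-H5 at 1.60 Å (0.67), C4-H4 at 1.32 Å (0.76).

The next thing to know is how the two hydrogens and their carbons stand at the end of the stretch. There the calculation finds that at 100% of that stretch the energy is 87.3 kcal/mol, with H5-H4 at 0.79 Å (bond order 0.91), C5-H5 at 2.48 Å (0.02), C4-H4 at 2.10 Å (0.08).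

How high is the top of the path? The calculation gives a barrier of 92.2 kcal/mol in electronic energy above the minimum at the reactant end of the path at B3LYP-D3(BJ)/def2-SVP in the gas phase. On the same geometries it gives a barrier of 101.4 kcal/mol in electronic energy above the minimum at the reactant end of the path at ωB97M-V/def2-TZVP//B3LYP-D3(BJ)/def2-SVP in the gas phase. On the height, the blind forecast of 115.0 kcal/mol for the barrier in electronic energy above the minimum at the reactant end of the path at B3LYP-D3(BJ)/def2-SVP in the gas phase came out 22.8 kcal/mol too high.

Where on the path does that top lie? The calculation finds that the transition state comes at 61% of the stretch of the path in which the bonds change. On its position, the blind forecast that the transition state would be late holds: judged by how far the bond changes have come, the transition state is late.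

Do the bonds change one by one? For two of the three bonds the calculation finds that along the path C4-H4 and H5-H4 change together. On the sequence, the blind forecast that C5-H5 would change before H5-H4 along the path has the numbers leaning for it: they put C5-H5 ahead, though not by enough on every measure for a firm call. On the shape of the path, the forecast that the path would run in two stages does not hold: the path runs in one stage.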